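`C[N+:8]([C-:6](c1cc(F)cc(F)c1)[CH:9]=[CH2:4])=[CH2:2]>>C[N:8]1[C:6](c2cc(F)cc(F)c2)=[CH:9][CH2:4][CH2:2]1`

`C[N+:8]([C-:6](c1ccccc1F)[CH:9]=[CH2:4])=[CH2:2]>>C[N:8]1[C:6](c2ccccc2F)=[CH:9][CH2:4][CH2:2]1`

Each of the two reactions drawn here, read from left to right, is a 1,5-electrocyclisation of a C-vinyl azomethine ylide.

The single change between the two structures lies in the aryl group on C6: the 3,5-difluorophenyl member has a phenyl ring with two fluorine atoms, both meta to the ring carbon bonded to C6, and the 2-fluorophenyl member has a phenyl ring with one fluorine atom, ortho to that ring carbon. Each reactant is an open chain running through C2, N8, C6, C9 and C4. N8 carries a methyl group, a formal positive charge and a double bond to the methylene end C2. C6 carries the formal negative charge and is bonded to N8 and to the vinyl carbon C9, whose double bond runs to the methylene end C4. In both reactions the new bond C2-C4 forms between the two chain ends, and no bond breaks. N8-C2 drops to a single bond, C9-C4 drops to a single bond, and C6-C9 rises to a double bond. C6 is no end of the new bond: N8 lies between it and C2, and C9 lies between it and C4. Each product is neutral and holds a five-membered ring of one nitrogen and four carbons. In that ring the methyl group stays on nitrogen, and the aryl group stays on the doubly bonded carbon next to nitrogen.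

No lower barrier is named where the two lie within 1.0 kcal/mol; the two barriers have the same kind of zero: the reactant at its lowest located minimum; no structure is optimised anew for the other kind of energy: geometries and harmonic frequencies are those of B3LYP-D3(BJ)/def2-SVP; the level and the medium stay the same throughout: B3LYP-D3(BJ)/def2-SVP, in the gas phase; a zero-point-corrected energy holds the electronic energy and the zero-point energy of the harmonic vibrations.

The 3,5-difluorophenyl member comes to a barrier of 10.7 kcal/mol in electronic energy, the 2-fluorophenyl member to one of 12.0 kcal/mol, a gap of 1.3 kcal/mol with the 3,5-difluorophenyl member as the lower.

The 3,5-difluorophenyl member's barrier stands at 10.5 kcal/mol and the 2-fluorophenyl member's at 11.8 kcal/mol in the zero-point-corrected energy: the two lie 1.3 kcal/mol apart, and the 3,5-difluorophenyl member has the lower barrier.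

The change from electronic energy to the zero-point-corrected energy moves the 3,5-difluorophenyl member's barrier by -0.2 kcal/mol and the 2-fluorophenyl member's by -0.2 kcal/mol; the gap, the 2-fluorophenyl member's barrier less the 3,5-difluorophenyl member's, stays at +1.3 kcal/mol: unchanged to the tenth.

For the 141 pairs counted in this class, which 99 reactions make up, a gap moves by 0.1 kcal/mol in the median where a barrier moves by 0.2 kcal/mol (sizes alone), and by 0.3 kcal/mol or less in eight pairs of ten; counted over the 72 pairs whose gap is called in electronic energy: the same order in the zero-point-corrected energy in 71, the other order in none, too close to call in 1; the count takes in this pair too.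

With a further pair of the class in view, the gap in electronic energy carries over to the zero-point-corrected energy as it is, within 0.3 kcal/mol in eight cases of ten; a single barrier is another matter: its median move, 0.2 kcal/mol, is at least twice the gap's, 0.1 kcal/mol; none of these numbers says how accurate the harmonic treatment is.

This pair's own move of the gap, 0.0 kcal/mol, lies within the 0.3 kcal/mol that covers eight cases of ten; and the order stands: the lower barrier is the 3,5-difluorophenyl member's in electronic energy and in the zero-point-corrected energy.

How often such an estimate holds was counted on some computed cases of the class; for further cases it may hold less often.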